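Picture what the forecaster had in hand: the drawn structures, the list of bonds that change, and the question. What did it lack? Every number of the calculation. So look with it at the reactant, `C[C@H]1N[C@H:5]1[CH2:6][CH:4]=[O:8]`. You see a three-membered ring holding a nitrogen, with a methyl group on one ring carbon. The other ring carbon, C5, carries H5 and the methylene carbon C6. C6 is bonded to the aldehyde carbon C4, which bears H4 and the oxygen O8.

On the product side stand three molecules: `[O+:8]#[C-:4]`, `C[C@H]1N[C:5]1=[CH2:6]` and `[H][H]`. Read the changes off the drawings. C5-H5 breaks, C4-H4 breaks, and C6-C4 breaks. H5-H4 forms. C5-C6 rises to a double bond, and C4-O8 rises to a triple bond. The reacting atoms form a ring of five atoms at the transition state: H5, C5, C6, C4 and H4.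

How did the forecast run from there? The forecaster reasoned that two strong bonds to hydrogen and one carbon-carbon bond would all have to be partly broken at once. It reasoned that the new bond between the hydrogens and the new pi bond would then be only partly formed and would pay back too little. The three-membered ring was expected to give little help, because the forecaster thought the nitrogen lone pair poorly aligned to support developing charge at C5. The barrier should therefore be very costly, in the forecaster's view. The forecaster judged that a trigonal carbon in a three-membered ring would make the product less stable than the reactant. From that the forecaster inferred that the transition state should look like the product side. It expected C5-H5 to be stretched beyond a normal bond, and it expected C6-C4 to be largely broken as the carbonyl fragment departs.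

The data set of Grambow, Pattanaik and Green gives the saddle point and the energies at ωB97X-D3/def2-TZVP: enthalpies in the gas phase, each side as the set optimised it, the molecules of a side together as one complex. Ours, at B3LYP-D3(BJ)/def2-SVP on the set's geometries, are the bond orders (Wiberg, IAO basis), the IAO charges and any energy named at that level. The set checked that the motion of the imaginary mode fits the bonds that change, and it reports no path followed down from the saddle point.

Take the geometry before the energies. What does the bond from the ring carbon to its hydrogen look like? The optimised structures have C5-H5 at 1.09 Å in the reactant and C5-H5 at 1.56 Å at the transition state. On that length, the forecast of 1.45 Å for C5-H5 was 0.11 Å too short, which counts as a hit.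

Next, the carbon-carbon bond that lets the carbonyl fragment go. The calculation finds C6-C4 at 1.50 Å in the reactant and C6-C4 at 2.06 Å at the transition state. The forecast of 2.05 Å for C6-C4 was 0.01 Å too short, which counts as a hit.

And the other two bonds of the five-atom ring? The formyl bond shows C4-H4 at 1.11 Å in the reactant and C4-H4 at 1.69 Å at the transition state. Between the two hydrogens you find H5-H4 at 0.86 Å, beside H5-H4 at 0.75 Å in the products' complex. Set the two bonds to hydrogen side by side: C4-H4 at the transition state, 1.69 Å, is longer than C5-H5, 1.56 Å.

Lengths are one measure; bond orders are another. The two bonds that only change their order carry a bond order of 1.43 for C5-C6 at the transition state and a bond order of 2.30 for C4-O8. How far have the four forming and breaking bonds come? For the hydrogens, C5-H5 has made 67% of its change in bond order, and C4-H4 has made 71% of its change in bond order. For the remaining pair, H5-H4 has made 61% of its change in bond order, and C6-C4 has made 58% of its change in bond order. On average the four forming and breaking bonds stand at 64% of their change in bond order. As to where the saddle point stands between the two sides, the blind forecast that the transition state would be late holds: the saddle point is late.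

Now the energies. Comparing the two sides, you get a reaction energy that comes to 38.5 kcal/mol. The way back has a reverse barrier of 44.6 kcal/mol above the products' complex. How high is the forward climb? The saddle point stands as an 83.1 kcal/mol barrier above the reactant. For this height, the blind forecast of 78.0 kcal/mol for the barrier was 5.1 kcal/mol too low.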